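`CO/[CH:7]=[CH:4]/[CH:9]=[CH:2]/C.C[CH:1]=[O:3]>>CO[C@@H:7]1[CH:4]=[CH:9][C@H:2](C)[O:3][C@H:1]1C`

`C/[CH:2]=[CH:9]/[CH:4]=[CH:7]/C#N.C[CH:1]=[O:3]>>C[C@@H:2]1[CH:9]=[CH:4][C@H:7](C#N)[C@@H:1](C)[O:3]1`

The pair shown is made of two reactions of a single class: from left to right as drawn, a hetero-Diels-Alder reaction of a diene with a heterodienophile each time.

One group is swapped between the two: the methoxy member has a methoxy group on C7, and the cyano member has a cyano group on C7. On the left-hand side of each stands an open-chain diene, with the four carbons C7, C4, C9 and C2 in a row, that group at the C7 end and a methyl group at the C2 end. Beside it stands acetaldehyde, its carbon C1 double-bonded to O3 and carrying a methyl group. On the right-hand side stands one molecule, built on a ring of six atoms: C7, C4, C9, C2, O3 and C1. Two bonds are new there, C7-C1 and C2-O3. Nothing is lost outright, but C7-C4, C9-C2 and C1-O3 each drops to a single bond, and C4-C9 rises to a double bond. The methoxy group is held on C7 through its oxygen, the cyano group through its carbon. On both sides the group sits directly on C7, an atom whose bonds change. On the right-hand side it stands on one end of the new bond C7-C1, next to C1 and C4, and the other new bond, C2-O3, lies further off.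

Gas phase and electronic energy are common to the four reaction energies; two reaction energies within 1.0 kcal/mol of each other are too close to call; otherwise the more negative one is named as the lower; the four numbers rest on the structures optimised at B3LYP-D3(BJ)/def2-SVP; for both members the reaction energy is taken between the separate, relaxed molecules of the two sides, right-hand side less left-hand side.

At M06-2X/def2-TZVP, -21.7 kcal/mol is computed as the reaction energy of the methoxy member, -23.9 kcal/mol as that of the cyano member, so that the cyano member lies 2.2 kcal/mol lower.

At ωB97M-V/def2-TZVP the methoxy member shows a reaction energy of -22.3 kcal/mol, the cyano member one of -24.2 kcal/mol; the difference comes to 1.9 kcal/mol, and the lower value belongs to the cyano member.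

The difference, the cyano member's reaction energy less the methoxy member's, is itself a reaction energy: that of a formal exchange, the cyano member's reaction run forwards and the methoxy member's run backwards.

From M06-2X/def2-TZVP to ωB97M-V/def2-TZVP, -0.6 kcal/mol is the shift of the methoxy member's reaction energy and -0.3 kcal/mol that of the cyano member's; with its sign, the difference is -2.2 kcal/mol before and -1.9 kcal/mol after the change, 0.3 kcal/mol apart.

Within the class (527 counted pairs from 530 reactions), the median sizes are 0.7 kcal/mol for the shift of a reaction energy and 0.2 kcal/mol for the change of a difference; in eight pairs out of ten the change stays at 0.5 kcal/mol or less; 373 pairs can be ranked at M06-2X/def2-TZVP, and at ωB97M-V/def2-TZVP the ranking is unchanged in 354, reversed in none and lost, as too close, in 19; this pair is part of that count.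

For one more pair from the class, take the difference at ωB97M-V/def2-TZVP to be its value at M06-2X/def2-TZVP: within 0.5 kcal/mol of that value eight times out of ten; in 354 of the 373 ranked pairs the lower member stays the same; one reaction energy alone shifts by 0.7 kcal/mol in the median, at least double the 0.2 kcal/mol of a difference; agreement between the two settings is counted; the accuracy of either level is a separate matter.

For this pair the rule is off by 0.3 kcal/mol, a miss within the 0.5 kcal/mol that covers eight pairs in ten; at M06-2X/def2-TZVP as at ωB97M-V/def2-TZVP, the lower reaction energy belongs to the cyano member.

How often such an estimate holds was counted on some computed cases of the class; for further cases it may hold less often.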